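How much of the ring closure has happened by the time this open chain reaches its saddle point?

The step as drawn is `N#C[C:1](=[CH2:4])[CH-:2][N+:9]#[C:7]C1CCCC1>>N#C[C:1]1=[CH:2][N:9]=[C:7](C2CCCC2)[CH2:4]1`.

As drawn, from left to right, this step is a 1,5-electrocyclisation of a C-vinyl nitrile ylide.

Which bonds have to change? The chain ends in C4, a methylene end, and C7, and C7-C4 is the one bond that forms. Nothing breaks. The product as drawn holds a five-membered ring with one nitrogen atom in it. In the drawing, C2-C1 rises to a double bond and C1-C4 drops to a single bond, while C7-N9 goes from a triple to a double bond.

Which groups sit at the reacting atoms? The cyclopentyl group stands on C7, C4 carries only hydrogens, and the cyano group stands on C1, the neighbour of C4.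

How close have the two ends come at the saddle point? The optimised structure has a C7-C4 distance of 2.45 Å at the transition state, against a C7-C4 distance of 1.51 Å at the product end of the path.

How far has the new bond come in electronic terms? For this question, charges are IAO charges and bond orders are Wiberg bond orders in the IAO basis, at B3LYP-D3(BJ)/def2-SVP. The saddle point carries a C7-C4 bond order of 0.32 at the transition state, and C7-C4 has made 24% of its change in bond order.

What do the other bonds look like at that point? The calculation has a C2-C1 bond order of 1.28, a C7-N9 bond order of 1.95 and a C1-C4 bond order of 1.50.

Does charge pass between the two ends on the way there? One end starts as C7 with a charge of 0.01 e at the reactant end of the path and appears as C7 with a charge of 0.08 e at the transition state. The other end starts as C4 with a charge of -0.30 e at the reactant end of the path and appears as C4 with a charge of -0.32 e at the transition state.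

Where between reactant and product does this structure lie? The saddle point is early, and along the path the bonds change in one stage.

How high is the climb, and where does the step end? Here, what follows is electronic energy at ωB97M-V/def2-TZVP on geometries from B3LYP-D3(BJ)/def2-SVP in the gas phase, with each barrier counted from the minimum at the reactant end of the path, wherever nothing else is named. Computed, the climb comes out as a barrier of 10.0 kcal/mol at ωB97M-V/def2-TZVP//B3LYP-D3(BJ)/def2-SVP in the gas phase, in electronic energy, above the minimum at the reactant end of the path. For the whole step the calculation gives a -51.1 kcal/mol reaction energy at ωB97M-V/def2-TZVP//B3LYP-D3(BJ)/def2-SVP in the gas phase, in electronic energy, between the minima at the two ends of the path.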